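Groups first, straight off the drawing: an acetyl group sits on one oxygen, a ketone carrying a fluorinated aryl ring sits next to the other reacting carbons, and a two-carbon alkene links the two. The reaction as drawn: `C[C:2](=O)[O:8]/[CH:6]=[CH:9]\[C:4](c1cc(F)cc(F)c1)=[O:7]>>C[C:2](=O)[O:7]/[C:4](c1cc(F)cc(F)c1)=[CH:9]\[CH:6]=[O:8]`. The step drawn here, read from left to right, is a 1,5-shift of an acyl group between the two oxygens of an enol ester of a 1,3-dicarbonyl compound.

Take the reactant, `C[C:2](=O)[O:8]/[CH:6]=[CH:9]\[C:4](=[O:7])c1cc(F)cc(F)c1`, atom by atom. O8 is bonded to the acetyl carbon C2 and to C6. C2 also bears a methyl group and its own carbonyl oxygen, and neither of those has a label. C6 bears one hydrogen and is double-bonded to C9, which also bears one hydrogen. The alkene is drawn cis, with O8 on C6 and the ketone carbon C4 on C9 on the same side of it. C4 is double-bonded to O7 and also bears the aryl ring, a phenyl ring with two fluorine atoms, each meta to C4. No atom carries a formal charge on either side of the reaction.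

Six bonds change in this step. The O8-C2 bond breaks and the O7-C2 bond forms. The other four stay in place and change order along the chain O7, C4, C9, C6, O8. O7-C4 drops to a single bond and C4-C9 rises to a double bond. C9-C6 drops to a single bond and C6-O8 rises to a double bond.

The product is `C[C:2](=O)[O:7]/[C:4](=[CH:9]\[CH:6]=[O:8])c1cc(F)cc(F)c1`. What is new in it: C4 now bears the acetylated oxygen O7, the aryl ring and a double bond to C9, while C6 is an aldehyde carbon with O8 as its carbonyl oxygen. The new alkene is drawn cis as well, with O7 on C4 and C6 on C9 on the same side.

Both barriers count from the reactant at its lowest located minimum, at B3LYP-D3(BJ)/def2-SVP, with geometries and harmonic frequencies of that level, as an ideal gas at 298.15 K and 1 atm; in this class one molecule passes through the saddle point. The Gibbs free energy of activation is the electronic barrier plus the changes in zero-point energy and thermal enthalpy, plus the entropy term, which is minus the temperature times the change in entropy. In electronic energy 13.6 kcal/mol, in free energy 15.1 kcal/mol: this reaction's correction comes to +1.5 kcal/mol. By itself the entropy term is +2.7 kcal/mol: on one molecule's way to the saddle point, translation and nearly all rotation stay as they were. Over 213 counted reactions of the class: a median of +0.7 kcal/mol, -0.2 kcal/mol to +1.6 kcal/mol for four in five; here it lies inside that range. Adding 0.7 kcal/mol to the electronic barrier of each of these reactions gave the one in free energy to within 0.9 kcal/mol in at least four cases in five: the margin to keep. 13.6 kcal/mol plus 0.7 kcal/mol makes 14.3 kcal/mol; computed: 15.1 kcal/mol; the gap, 0.8 kcal/mol, lies inside the margin.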